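`N#C[N:3]([CH3:7])[CH2:1][O:6]N`

The bonds of this step change in a ring of four reacting atoms at the saddle point, made up of C1, N3, C7 and O6: `N#C[N:3]([CH3:7])[CH2:1][O:6]N>>N[O:6][CH3:7].N#C[N:3]=[CH2:1]`. In this step, as in every member of its class, a carbon-oxygen bond forms, a carbon-nitrogen bond breaks, a carbon-oxygen bond breaks and a carbon-nitrogen single bond becomes a double bond; the members are steps that start from one molecule, all from two public data sets and recomputed here. Membership goes by the changing bonds and by which of them share an atom, not by what else the molecule bears; the largest member has 10 non-hydrogen atoms. The reactant `[CH3:7][N:3](C#N)[CH2:1][O:6]N` is one open-chain molecule of seven non-hydrogen atoms. The tertiary nitrogen N3 bears three carbon substituents: the methyl carbon C7, the methylene carbon C1 and the carbon of a cyano group. C1 has two hydrogens and joins N3 to the oxygen O6. O6 in turn carries an amino group through an oxygen-nitrogen bond. Along the chain, C7 and O6 are linked through N3 and C1. C7-N3 breaks and C7-O6 forms. In the same step O6-C1 breaks and C1-N3 rises to a double bond. The single reactant molecule gives two product molecules. The new bond C7-O6 makes O6 the oxygen of methoxyamine `CON`, where it bears the methyl group and the amino group. The new double bond makes C1 the methylene end of the imine `[CH2:1]=[N:3]C#N`, in which N3 bears this methylene end and the cyano group. Both barriers count from the minimum at the reactant end of the path, at B3LYP-D3(BJ)/def2-SVP in the gas phase, with geometries and harmonic frequencies of that level; in this class one molecule passes through the saddle point. The energy that vibrations keep at absolute zero, the zero-point energy, differs between starting point and saddle point: that difference is added to the electronic barrier. With zero-point energy the barrier of this step reads 69.4 kcal/mol, in electronic energy 72.1 kcal/mol: they differ by the correction, -2.7 kcal/mol. Counted over 134 of the class's steps, the correction has a median of -3.2 kcal/mol; the middle four fifths reach from -4.0 kcal/mol to -2.3 kcal/mol; the step told here lies inside that range. An estimate for a further step of the class: its electronic barrier with 3.2 kcal/mol taken off, give or take 0.9 kcal/mol; at least four counted steps in five bear that out. For this step the median correction gives 68.9 kcal/mol, the computed barrier 69.4 kcal/mol: a gap of 0.5 kcal/mol, inside the margin.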